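`Fc1cc(F)cc([C:4]2=[CH:6][C@@H:8]3O[C@H:9]2[CH:2]=[CH:5]3)c1>>Fc1cc(F)cc([C:4]#[CH:6])c1.o1[cH:8][cH:5][cH:2][cH:9]1`

`F[C:4]1=[CH:6][C@H:8]2O[C@@H:9]1[CH:2]=[CH:5]2>>F[C:4]#[CH:6].o1[cH:8][cH:5][cH:2][cH:9]1`

The pair shown is made of two reactions of a single class: from left to right as drawn, a retro-Diels-Alder loss of an alkyne from a 7-oxanorbornadiene to a furan each time.

Both reactions have one oxygen-bridged bicyclic skeleton of seven ring atoms on the left-hand side and one and the same furan on the right-hand side. In the 3,5-difluorophenyl member and the fluoro member alike, the oxygen bridges C8 and C9 on the left-hand side. C8 and C9 are also linked through C6 and C4, joined by a double bond, and through C5 and C2, joined by a double bond. The right-hand side of each member holds two molecules: the furan, whose ring contains the oxygen, C8, C5, C2 and C9, and an alkyne built from C4 and C6. C8-C6 and C9-C4 break, and no bond joins a new pair of atoms. C8-C5 and C2-C9 rise to double bonds, C5-C2 drops to a single bond, and C4-C6, a double bond on the left-hand side, is a triple bond on the right-hand side. The one group that is changed stands on C4 on both sides of each reaction, directly on an atom whose bonds change. In the fluoro member that group is a single fluorine atom bonded to C4. In the 3,5-difluorophenyl member a carbon of the phenyl ring is bonded to C4, and the two fluorine atoms sit further off on that ring.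

Reaction energies are ranked with their signs, the more negative being the lower, and not ranked at 1.0 kcal/mol or less apart; the reaction energies compared are electronic ones, for the gas phase; reactants and products keep the structures optimised at B3LYP-D3(BJ)/def2-SVP, at whichever level their energy is computed; a reaction energy is, for both members, the difference between the separate, relaxed molecules of the two sides, left-hand side subtracted from right-hand side. The 3,5-difluorophenyl member's reaction energy at M06-2X/def2-TZVP amounts to 10.4 kcal/mol, the fluoro member's to 21.9 kcal/mol: the 3,5-difluorophenyl member is lower in reaction energy by 11.5 kcal/mol. The reaction energies at ωB97M-V/def2-TZVP are 14.9 kcal/mol (the 3,5-difluorophenyl member) and 26.9 kcal/mol (the fluoro member); the 3,5-difluorophenyl member's reaction energy is the lower of the two, by 12.0 kcal/mol. The fluoro member's reaction energy less the 3,5-difluorophenyl member's equals the energy of an exchange on paper, in which the fluoro member's reaction runs forwards and the 3,5-difluorophenyl member's backwards. The 3,5-difluorophenyl member's reaction energy shifts by +4.5 kcal/mol between M06-2X/def2-TZVP and ωB97M-V/def2-TZVP; the fluoro member's shifts by +5.0 kcal/mol; the difference was +11.5 kcal/mol and becomes +12.0 kcal/mol: a change of 0.5 kcal/mol. For this class the count runs over 202 pairs, which draw on 157 reactions: a reaction energy shifts by 4.5 kcal/mol in the median, a difference by 0.2 kcal/mol (sizes only); eight in ten differences change by 0.8 kcal/mol at most; a lower member is named at M06-2X/def2-TZVP in 100 pairs; at ωB97M-V/def2-TZVP that member stays lower in 95, gives way in none, and the call is too close in 5; this pair is part of that count. In the case of one more pair from this class, the difference at M06-2X/def2-TZVP is kept as the estimate at ωB97M-V/def2-TZVP, with 0.8 kcal/mol either way covering eight cases out of ten; in 95 of the 100 ranked pairs the lower member stays the same; for a single reaction energy the median shift is 4.5 kcal/mol, two times the difference's 0.2 kcal/mol or more; the accuracy of either level is not what these counts test. This pair's own difference changes by 0.5 kcal/mol between the two settings, within the rule's 0.8 kcal/mol; the 3,5-difluorophenyl member stays the lower member, at M06-2X/def2-TZVP and at ωB97M-V/def2-TZVP.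

How often such an estimate holds was counted on some computed cases of the class; for further cases it may hold less often.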